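The reactant end of the path is `C/C(=C\C=O)C1CC1`, and the step as drawn, with its reacting atoms labelled, is `C1CC1/[C:2]([CH3:3])=[CH:7]/[CH:9]=[O:5]>>C1CC1[C:2](=[CH2:3])/[CH:7]=[CH:9]\[OH:5]`. As drawn, from left to right, this step is a [1,5] sigmatropic shift of hydrogen from a methyl group, cis to the carbonyl group, to the oxygen of an enone or enal, giving a dienol.

Reading the labelled structures atom by atom gives the bookkeeping. C2 carries the cyclopropyl group and the methyl carbon C3, and H3 is one of the three hydrogens on C3. C2 is double-bonded to C7, C7 is joined by a single bond to C9, and C9 is the carbonyl carbon, double-bonded to O5. The chain from C3 through C2, C7 and C9 to O5 thus links the atom that gives up H3 to the atom that receives it. Counted along that chain, C3, C2, C7, C9 and O5 are five atoms, with H3 passing from one end to the other. As drawn, H3-C3 breaks and H3-O5 forms. Along the chain the drawn double bonds shift: C3-C2 rises to a double bond, C2-C7 drops to a single bond, C7-C9 rises to a double bond, and C9-O5 drops to a single bond. On the product side, `[CH2:3]=[C:2](/[CH:7]=[CH:9]\[OH:5])C1CC1`, C3 is a methylene end on C2, and O5 on C9 holds H3. The cyclopropyl group stays on C2 on both sides of the arrow, and the heavy-atom skeleton is the same in both drawings.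

The drawing leaves open how high the path climbs and where on it the highest point lies. Two conventions apply from here on. The setting, unless another is named: electronic energy, B3LYP-D3(BJ)/def2-SVP, the gas phase, with a barrier measured from the minimum at the reactant end of the path. Besides, bond orders are Wiberg bond orders in the IAO basis.

Where does the transition state lie? 44% of the stretch of the path in which the bonds change lies before the transition state. The atoms to watch are H3, C3 and O5: 44% of the way along the stretch of the path in which the bonds change, the electronic energy at B3LYP-D3(BJ)/def2-SVP in the gas phase lies 27.0 kcal/mol above the minimum at the reactant end of the path; H3-O5 measures 1.23 Å (bond order 0.43), H3-C3 measures 1.41 Å (0.42).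

How high is the barrier? The climb comes out as a 27.0 kcal/mol barrier at B3LYP-D3(BJ)/def2-SVP in the gas phase, in electronic energy, above the minimum at the reactant end of the path. Beside it stands a 29.3 kcal/mol barrier at ωB97M-V/def2-TZVP//B3LYP-D3(BJ)/def2-SVP in the gas phase, in electronic energy, above the minimum at the reactant end of the path.

Measured by bond order, where does the transition state stand between the two ends? At the transition state the two forming and breaking bonds stand, on average, at 54% of their change in bond order; under 40% counts as early and over 60% as late, so it is central; the per cent of the stretch measures something else, the place on the way. The path runs in one stage.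

Then the bonds to read are again H3-O5 and H3-C3: 74% of the way along the stretch of the path in which the bonds change, the electronic energy at B3LYP-D3(BJ)/def2-SVP in the gas phase lies 18.8 kcal/mol above the minimum at the reactant end of the path; H3-O5 measures 0.99 Å (bond order 0.72), H3-C3 measures 1.75 Å (0.11).

From the point at 74% of that stretch the energy has 6.7 kcal/mol yet to fall to the minimum at the product end of the path. The calculation finds a 12.1 kcal/mol reaction energy at B3LYP-D3(BJ)/def2-SVP in the gas phase, in electronic energy, between the minima at the two ends of the path.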